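Which bonds have to be made and broken in `Cl[C:2]1=[C:10](c2ccccn2)[O:7][C:8](=[O:4])[C:9]1=[O:1]>>[O+:4]#[C-:8].Cl[C:2]([C:10](c1ccccn1)=[O:7])=[C:9]=[O:1]`? O7-C8 and C8-C9 break, and no bond forms between atoms that were apart. Those two bonds both end at C8, the ring carbon that carries O4, so C8 and O4 leave as one unit, `[C-]#[O+]`.

What does the ring hold at the start? It has five members: C2, C10, O7, C8 and C9. C2 bears the chlorine atom, C10 bears the pyridine ring, and the ring's carbon-carbon double bond joins C2 and C10. O7 is the ring oxygen between C10 and C8. C8 and C9 are neighbouring carbonyl carbons, with O4 on C8 and O1 on C9.

What happens to the bonds that remain? C8-O4 rises to a triple bond in the departing fragment. O7 stays on C10, and O7-C10 rises to a double bond, a ketone carbonyl. C2-C10 drops to a single bond, and C9-C2 rises to a double bond. C9-O1 is drawn double on both sides.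

What is left besides the small fragment? It is `[O:1]=[C:9]=[C:2](Cl)[C:10](=[O:7])c1ccccn1`, an open chain. C9 now carries two double bonds, one to O1 and one to C2, and this makes the chain a ketene. C2 still bears the chlorine atom and links C9 to the carbonyl carbon C10, which still holds the pyridine ring. That ring is drawn unchanged on both sides. One molecule gives two, and every atom on the left is found again on the right.

How high is the pass between the ring and these two fragments?

Energies are electronic, at B3LYP-D3(BJ)/def2-SVP; the barrier is counted from the minimum at the reactant end of the path; each number in a solvent rests on single points at the gas-phase geometries and is set against the gas phase; 0.5 kcal/mol or less counts as about the same. The calculation finds a barrier of 34.8 kcal/mol in the gas phase. With the conductor-like model, acetonitrile raises the barrier by 2.8 kcal/mol; toluene raises it by 1.5 kcal/mol. With SMD, acetonitrile raises the barrier by 4.1 kcal/mol; toluene raises it by 2.6 kcal/mol. For acetonitrile SMD leaves the barrier 1.3 kcal/mol above the conductor-like model's, the larger of the two gaps between the models.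

The charges are IAO charges. The labelled atoms are the ring atoms C2, C10, O7, C8 and C9 as drawn, with the carbonyl oxygens O4 on C8 and O1 on C9; at them O7-C8 and C8-C9 break, O7-C10 and C9-C2 rise to double bonds, C8-O4 rises to a triple bond, C2-C10 drops to a single bond, and C9-O1 is drawn double throughout. The labelled atoms bear about as much charge, whatever its sign, at the transition state as at the reactant end of the path. In every 100 steps computed alike whose labelled atoms bear about as much charge, signs aside, at the transition state, acetonitrile in the conductor-like model lowers the barrier in 51, raises it in 16 and leaves it about the same in 33: this step belongs to the 16 with the higher barrier; in SMD acetonitrile raises this step's barrier.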